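`F[C+]([CH:4]=[CH2:3])[CH:2]=[CH2:7]>>FC1=[CH:2][CH2:7][CH2:3][CH+:4]1`

`c1cc([C+]([CH:4]=[CH2:3])[CH:2]=[CH2:7])co1>>c1cc(C2=[CH:2][CH2:7][CH2:3][CH+:4]2)co1`

The two reactions shown share their class: either one, taken from left to right as drawn, is a 4 pi electrocyclic ring closure of a pentadienyl cation.

The single change between the two structures is the group on the central carbon of the chain: the fluoro member carries a fluorine atom there, the 3-furyl member a furan ring, joined through a ring carbon that is not bonded to the oxygen. The rest of the drawing is common to both, and one account serves the pair. On the left-hand side of each stands an open-chain cation of five carbons. Its central carbon bears the formal positive charge and two vinyl arms, one made of C4 and C3, the other of C2 and C7, each arm double-bonded. On the right-hand side stands a five-membered carbon ring: the central carbon, C2, C7, C3 and C4. The new bond is C3-C7, and it closes the ring. C3-C4 drops to a single bond, and C2-C7 drops to a single bond. No bond breaks. The central carbon has a double bond to C2 on the right-hand side, and the formal positive charge stands on C4. On both sides the group sits directly on the central carbon, itself an atom whose bonds change, bonded to C2 and C4 and two bonds from C3 and from C7.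

What is compared throughout is the electronic reaction energy in the gas phase; reaction energies are ranked with their signs, the more negative being the lower, and not ranked at 1.0 kcal/mol or less apart; one definition serves both members: right-hand side less left-hand side, taken between the reactant and the product, each at its lowest located minimum; structures are not part of the comparison: reactants and products are those optimised at B3LYP-D3(BJ)/def2-SVP for both levels.

At B3LYP/def2-SVP the fluoro member shows a reaction energy of -5.3 kcal/mol, the 3-furyl member one of -8.1 kcal/mol, so that the 3-furyl member lies 2.8 kcal/mol lower.

The reaction energies at B3LYP-D3(BJ)/def2-SVP are -6.2 kcal/mol (the fluoro member) and -7.4 kcal/mol (the 3-furyl member): the 3-furyl member is lower in reaction energy by 1.2 kcal/mol.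

Subtracting the fluoro member's reaction energy from the 3-furyl member's gives the energy of a formal exchange: the 3-furyl member's reaction forwards, the fluoro member's backwards.

As the level changes, the fluoro member's reaction energy shifts by -0.9 kcal/mol, the 3-furyl member's by +0.7 kcal/mol; that takes the difference from -2.8 kcal/mol to -1.2 kcal/mol: a change of 1.6 kcal/mol.

For 44 pairs from 31 reactions of the class, 0.4 kcal/mol is the median size of a difference's change, 0.7 kcal/mol that of a reaction energy's shift; in eight pairs out of ten the change is 0.8 kcal/mol or less; for the 42 pairs that can be ranked at B3LYP/def2-SVP, the ranking at B3LYP-D3(BJ)/def2-SVP is the same in 42, reversed in none and too close to call in none; that count includes this pair.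

On a further pair from this class, carry the difference at B3LYP/def2-SVP over unchanged; eight times out of ten the difference at B3LYP-D3(BJ)/def2-SVP lies within 0.8 kcal/mol of that; of the 42 ranked pairs the ranking survives in 42; one reaction energy alone shifts by 0.7 kcal/mol in the median, more than the 0.4 kcal/mol of a difference but short of double; whether either level is right in itself, these counts do not say.

For this pair the rule is off by 1.6 kcal/mol, a miss outside the 0.8 kcal/mol that covers eight pairs in ten; the 3-furyl member stays the lower member, at B3LYP/def2-SVP and at B3LYP-D3(BJ)/def2-SVP.

How often such an estimate holds was counted on some computed cases of the class; for further cases it may hold less often.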